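The forecaster saw the structures, the bonds that change, the level and the medium, and no number from the calculation. The drawing in front of it: `FC(F)(F)[C:9]([CH:2]=[C:5]=[O:7])=[O:1].C[Si](C)(C)[C:8]#[CH:6]>>C[Si](C)(C)[c:8]1[c:5](=[O:7])[cH:2][c:9](C(F)(F)F)[o:1][cH:6]1`

The step drawn here, read from left to right, is a [4+2] cycloaddition of an alpha-oxoketene with an alkyne to a 4H-pyran-4-one.

Partner A is `[O:7]=[C:5]=[CH:2][C:9](=[O:1])C(F)(F)F`, which bears O1, C2, C5, O7 and C9, and partner B is `[CH:6]#[C:8][Si](C)(C)C`, which bears C6 and C8.

First, what the drawing alone gives. O1, C9, C2 and C5 make up the four-atom stretch of partner A, and C9 bears the trifluoromethyl group. C6 and C8 are the two alkyne carbons of partner B, and the silyl group stands on C8. Two bonds form, O1-C6 and C5-C8. The product is a six-membered ring.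

Now the forecast. The forecaster reasoned that C5 was the most electrophilic site in the system. It thought the trifluoromethyl group on C9 would sharpen that by pulling electron density through the conjugated carbonyl. The forecaster argued that the silyl group on C8 would stabilise developing positive character at the neighbouring carbon. C8 should therefore reach toward C5, and C5-C8 should be the tight contact at the transition state. Electron deficiency left on C6 should be quenched by O1 only late, so O1-C6 should still be a long contact.

On the energy, two things were expected to pull against each other. The forecaster judged alkynes to be sluggish two-atom partners, since the new sigma bonds would come at the cost of a strong triple bond. Partner A should be unusually reactive, and the trifluoromethyl group should make it more so. The forecaster inferred a barrier above the complex from that balance. The forecaster concluded that the transition state would sit early on the path, with the ring still open and the ketene geometry largely retained.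

Now the calculation. The saddle point has a single imaginary frequency of 345i cm-1. On the carbon-carbon contact, the optimised structure has C5-C8 at 2.04 Å at the transition state, and the forecast of 2.05 Å for C5-C8 was 0.01 Å too long, which counts as a hit. The oxygen end comes next, with O1-C6 at 2.28 Å. The forecast of 2.65 Å for O1-C6 was 0.37 Å too long. For scale, the path finishes with C5-C8 at 1.48 Å at the product end of the path and O1-C6 at 1.36 Å.

Next, how far the bonds have come. The charges are IAO charges and the bond orders are of Wiberg's kind, in the IAO basis, at B3LYP-D3(BJ)/def2-SVP. The saddle point carries a C5-C8 bond order of 0.36 at the transition state and an O1-C6 bond order of 0.15. C5-C8 stands at 34% of its change in bond order, and O1-C6 stands at 13% of its change in bond order. On average the two forming bonds stand at 24% of their change in bond order. The blind forecast that the transition state would be early holds: this is an early transition state. Along the path O1-C6 lags behind C5-C8. Of the stretching of the two forming bonds in the imaginary mode, C5-C8 makes up 81%. Along the path the bonds change in one stage. Around the rest of the ring the structure has a C9-C2 bond order of 1.25 at the transition state, a C2-C5 bond order of 1.40 and an O1-C9 bond order of 1.63.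

Last, the energy. Unless something else is named, an energy here is an electronic energy at ωB97M-V/def2-TZVP on geometries from B3LYP-D3(BJ)/def2-SVP in the gas phase, and a barrier is counted from the complex of the two partners. For the split into distortion and interaction, the 19.0 kcal/mol of electronic energy to distort partner A, the 8.1 kcal/mol of electronic energy to distort partner B and the electronic interaction energy of -17.8 kcal/mol between them add up to the barrier of 9.3 kcal/mol in electronic energy above the separated molecules at B3LYP-D3(BJ)/def2-SVP in the gas phase. The step as a whole comes with a -48.0 kcal/mol reaction energy in electronic energy between the minima at the two ends of the path at ωB97M-V/def2-TZVP//B3LYP-D3(BJ)/def2-SVP in the gas phase. The climb from the complex comes out as a barrier in electronic energy above the complex of the two partners at ωB97M-V/def2-TZVP//B3LYP-D3(BJ)/def2-SVP in the gas phase that comes to 21.8 kcal/mol. The blind forecast of 22.0 kcal/mol for the barrier in electronic energy above the complex of the two partners at ωB97M-V/def2-TZVP//B3LYP-D3(BJ)/def2-SVP in the gas phase was 0.2 kcal/mol too high, which counts as a hit.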